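Which groups sit at the reacting atoms can be read off the drawing: `CC1(C)C[CH:5]([N+:2](C)(C)[O-:6])[CH2:4]1>>CC1(C)C[CH:5]=[CH:4]1.C[N:2](C)[OH:6]`. As drawn, from left to right, this step is a Cope elimination.

What is the reactant? It is a cyclobutane, a four-membered carbon ring, with one ring carbon bearing two methyl groups and another bearing an amine oxide group.

What sits at C5? C5 bears one hydrogen and N2, and its ring neighbours are a methylene carbon and C4. N2 bears two methyl groups and O6, with a formal positive charge on N2 and a formal negative charge on O6.

What sits at C4? C4 is a ring methylene, and H4 is one of its two hydrogens. Its second ring neighbour is the carbon with the two methyl groups.

Which bonds change? H4-C4 breaks, C5-N2 breaks and H4-O6 forms.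

What is new in the products? One product is dimethylhydroxylamine, uncharged, in which O6 bears the former H4. The other is a cyclobutene: C4-C5 rises to a double bond, and C4 and C5 each bear one hydrogen.

In this class one molecule passes through the saddle point; its barriers here are measured from the reactant at its lowest located minimum, at B3LYP-D3(BJ)/def2-SVP, gas phase, on that level's own geometries and harmonic frequencies. The zero-point energy is the vibrational energy left at absolute zero; the saddle point's share less the starting point's is added to the electronic barrier. A correction of -4.6 kcal/mol leads from this step's barrier of 25.7 kcal/mol in electronic energy to 21.1 kcal/mol with zero-point energy. 86 steps counted for the class: a median correction of -4.3 kcal/mol, four in five between -4.8 kcal/mol and -3.6 kcal/mol; this step's correction lies inside that range. With 4.3 kcal/mol taken off, the electronic barrier met the barrier with zero-point energy within 0.7 kcal/mol in at least four of five counted steps; the same serves for a further step of the class. Applied here the rule yields 21.4 kcal/mol, the calculation 21.1 kcal/mol; that leaves 0.3 kcal/mol, which is inside the margin.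

How often such an estimate holds was counted on some computed cases of the class; for further cases it may hold less often.

B3LYP-D3(BJ)/def2-SVP puts this step's electronic barrier too low: on the same geometries ωB97M-V/def2-TZVP gives 34.5 kcal/mol.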